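Question: how many numbers can stand for "the barrier" of one saddle point, and what separates them?

Answer: In `CC[CH:5]=[N+:4]=[N-:1].CCN(C)[C:7]#[N:2]>>CCN(C)[C:7]1=[N:2][N:1]=[N:4][C@@H:5]1CC`, C5 of the diazo compound carries an ethyl group and one hydrogen and is bonded to N4, which in turn is bonded to the terminal N1. In the nitrile, C7 carries an amino nitrogen with one ethyl and one methyl group, and C7 is triply bonded to the terminal N2. As drawn, from left to right, this step is a 1,3-dipolar cycloaddition of a diazo compound to a nitrile. Two bonds form, C5-C7 and N1-N2, so a five-membered ring closes. C5-N4 drops to a single bond, and C7-N2 stands as a double bond in the product.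

Three things stay open. How high does the saddle point stand? How does that height depend on the kind of energy? From which zero is it counted?

Energies are given in electronic energy at ωB97M-V/def2-TZVP//B3LYP-D3(BJ)/def2-SVP in the gas phase, unless something else is named, and a barrier is counted from the separated molecules. On that footing the step has a barrier in electronic energy above the separated molecules at ωB97M-V/def2-TZVP//B3LYP-D3(BJ)/def2-SVP in the gas phase that comes to 18.5 kcal/mol.

The kinds of energy come next, one at a time, and the zero stays at the separated molecules. Zero-point energy brings a barrier in electronic energy with zero-point energy above the separated molecules at ωB97M-V/def2-TZVP//B3LYP-D3(BJ)/def2-SVP in the gas phase that comes to 20.0 kcal/mol. Enthalpy brings a barrier in enthalpy above the separated molecules at ωB97M-V/def2-TZVP//B3LYP-D3(BJ)/def2-SVP in the gas phase that comes to 19.2 kcal/mol. Free energy brings a barrier in free energy (harmonic, 1 atm) above the separated molecules at ωB97M-V/def2-TZVP//B3LYP-D3(BJ)/def2-SVP in the gas phase that comes to 33.4 kcal/mol.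

The treatment of low modes after Grimme gives each vibration an entropy between that of a harmonic oscillator and that of a free rotor, closer to the rotor the softer the vibration, and leaves zero-point energy and enthalpy harmonic. That treatment brings a barrier in free energy (low modes after Grimme, 1 atm) above the separated molecules at ωB97M-V/def2-TZVP//B3LYP-D3(BJ)/def2-SVP in the gas phase that comes to 33.6 kcal/mol.

The standard state remains. With the other standard state, the harmonic treatment brings a barrier in free energy (harmonic, 1 M) above the separated molecules at ωB97M-V/def2-TZVP//B3LYP-D3(BJ)/def2-SVP in the gas phase that comes to 31.5 kcal/mol. The treatment after Grimme at that same standard state brings a barrier in free energy (low modes after Grimme, 1 M) above the separated molecules at ωB97M-V/def2-TZVP//B3LYP-D3(BJ)/def2-SVP in the gas phase that comes to 31.7 kcal/mol.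

From where else can the count begin? The step also has a barrier in electronic energy above the complex of the two partners at ωB97M-V/def2-TZVP//B3LYP-D3(BJ)/def2-SVP in the gas phase that comes to 23.8 kcal/mol. Enthalpy on this zero brings a barrier in enthalpy above the complex of the two partners at ωB97M-V/def2-TZVP//B3LYP-D3(BJ)/def2-SVP in the gas phase that comes to 23.0 kcal/mol. Free energy on this zero brings a barrier in free energy (harmonic, 1 atm) above the complex of the two partners at ωB97M-V/def2-TZVP//B3LYP-D3(BJ)/def2-SVP in the gas phase that comes to 28.3 kcal/mol. The treatment after Grimme on this zero brings a barrier in free energy (low modes after Grimme, 1 atm) above the complex of the two partners at ωB97M-V/def2-TZVP//B3LYP-D3(BJ)/def2-SVP in the gas phase that comes to 26.5 kcal/mol.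

How far apart do the two zeros lie? Counted from the complex of the two partners the barrier in electronic energy at B3LYP-D3(BJ)/def2-SVP in the gas phase is 7.8 kcal/mol higher than counted from the separated molecules. The depth of the complex is no sharp number here: in a double-zeta basis close partners borrow each other's basis functions, and that lowers both the complex and the transition state by a few kcal/mol against the separated molecules.

Where does the step lead? The step has a -23.7 kcal/mol reaction energy in electronic energy between the minima at the two ends of the path at ωB97M-V/def2-TZVP//B3LYP-D3(BJ)/def2-SVP in the gas phase. The path has a -18.4 kcal/mol reaction energy in electronic energy between the minima at the two ends of the path at B3LYP-D3(BJ)/def2-SVP in the gas phase.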